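How high is the barrier of this step, and how far does that number depend on the level of theory?

Good question, and we begin with the drawing itself: `C/[CH:9]=[CH:7]/[CH:5]=[CH:2]/Cl.Fc1cccc([CH:6]=[O:4])c1>>C[C@@H:9]1[CH:7]=[CH:5][C@H:2](Cl)[C@H:6](c2cccc(F)c2)[O:4]1`. In the diene, a chain of four carbons carries two double bonds, C7-C9 and C2-C5. At one end of that chain, C9 bears the methyl group. At the other end, C2 bears the chlorine. C5 and C7, between them, bear hydrogen alone. In the other molecule, C6 is the aldehyde carbon: it is double-bonded to O4, and it bears a phenyl ring with a fluorine meta to C6.

C2-C6 and C9-O4 are the two bonds that form, so the carbon with the chlorine meets the aldehyde carbon, and the carbon with the methyl group meets the oxygen. C7-C9, C2-C5 and C6-O4 each drop to a single bond, and C5-C7 rises to a double bond. At the saddle point the reacting atoms form a ring of six atoms, and the shape is endo.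

The step drawn here, read from left to right, is a hetero-Diels-Alder reaction of a diene with a heterodienophile.

The saddle point and the minima on both sides were optimised at B3LYP-D3(BJ)/def2-SVP, and every other level here is a single point on those structures. That leaves three questions. How high does the saddle point stand at the level of its own geometry? What does each of the other levels give for the same structures? And what becomes of the reaction energy?

What follows is electronic energy at B3LYP-D3(BJ)/def2-SVP in the gas phase, with each barrier counted from the separated molecules, wherever nothing else is named.

The optimised saddle point has a barrier of 16.2 kcal/mol at B3LYP-D3(BJ)/def2-SVP in the gas phase, in electronic energy, above the separated molecules. The first single point yields a barrier of 27.9 kcal/mol at B3LYP/def2-SVP//B3LYP-D3(BJ)/def2-SVP in the gas phase, in electronic energy, above the separated molecules. The second, with another functional on the same basis set, brings a barrier of 19.8 kcal/mol at ωB97X-D/def2-SVP//B3LYP-D3(BJ)/def2-SVP in the gas phase, in electronic energy, above the separated molecules. The third, with another functional and another basis set, comes to a barrier of 21.3 kcal/mol at ωB97M-V/def2-TZVP//B3LYP-D3(BJ)/def2-SVP in the gas phase, in electronic energy, above the separated molecules.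

Now the two ends of the step. The optimised minima have a -22.6 kcal/mol reaction energy at B3LYP-D3(BJ)/def2-SVP in the gas phase, in electronic energy, between the separate, relaxed molecules of the two sides. The first single point yields a -13.2 kcal/mol reaction energy at B3LYP/def2-SVP//B3LYP-D3(BJ)/def2-SVP in the gas phase, in electronic energy, between the separate, relaxed molecules of the two sides. The second brings a -27.9 kcal/mol reaction energy at ωB97X-D/def2-SVP//B3LYP-D3(BJ)/def2-SVP in the gas phase, in electronic energy, between the separate, relaxed molecules of the two sides. The third comes to a -25.5 kcal/mol reaction energy at ωB97M-V/def2-TZVP//B3LYP-D3(BJ)/def2-SVP in the gas phase, in electronic energy, between the separate, relaxed molecules of the two sides.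

Back to the saddle point, and to each barrier set against the level of the geometry, in the same order. The first single point differs from that level by the dispersion term: at B3LYP-D3(BJ)/def2-SVP, in electronic energy, the D3(BJ) dispersion term lowers the barrier, counted from the separated molecules, by 11.7 kcal/mol. Next comes the second single point: from B3LYP-D3(BJ)/def2-SVP to ωB97X-D/def2-SVP//B3LYP-D3(BJ)/def2-SVP the barrier, counted from the separated molecules, rises by 3.6 kcal/mol; both barriers are in electronic energy in the gas phase. And for the third single point, from B3LYP-D3(BJ)/def2-SVP to ωB97M-V/def2-TZVP//B3LYP-D3(BJ)/def2-SVP the barrier, counted from the separated molecules, rises by 5.1 kcal/mol; both barriers are in electronic energy in the gas phase.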